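Student: What can I read off this step from its structures alone?

Tutor: Start with the groups on and next to the reacting atoms in `COC[C@:3]12[CH:9]=[CH:2][C@H:10]([CH2:8][CH2:1]1)[C:6](C#N)=[C:11]2C#N>>COC[c:3]1[cH:9][cH:2][cH:10][c:6](C#N)[c:11]1C#N.[CH2:8]=[CH2:1]`: a methoxymethyl group sits on C3, which carries no hydrogen; C10 carries one hydrogen; C1 and C8 are methylene carbons; and C11 and C6, the neighbours of C3 and C10 in the unsaturated bridge, each bear a cyano group.

The step drawn here, read from left to right, is a retro-Diels-Alder loss of an alkene from a bicyclooctadiene to an arene.

The left side is one molecule, `COC[C@:3]12[CH:9]=[CH:2][C@H:10]([CH2:8][CH2:1]1)[C:6](C#N)=[C:11]2C#N`, a bicyclic carbon skeleton with C3 and C10 as its bridgeheads. Three bridges join these two atoms: C9 and C2, with a double bond between them; C11 and C6, with a second double bond; and the saturated pair C1 and C8. The right side holds two molecules, the arene `COCc1cccc(C#N)c1C#N` and ethene `C=C`.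

Two bonds break: C3-C1 and C10-C8. Both are gone on the right, and C1 and C8 now make up ethene, in which C8-C1 rises to a double bond. The other six skeleton carbons, C3, C9, C2, C10, C6 and C11, make up the ring of the arene. In that ring C3-C9, C3-C11, C2-C10 and C10-C6, drawn single on the left, gain double-bond character. C9-C2 and C6-C11, drawn double on the left, are drawn on the right as ring bonds of the arene, alike with those four.

A single level serves throughout, B3LYP-D3(BJ)/def2-SVP in the gas phase, for geometries and harmonic frequencies too; each reaction energy is the difference between the separate, relaxed molecules of the two sides: what the product side has, less what the reactant side has; throughout this class one molecule becomes two. In electronic energy the reaction energy is 2.7 kcal/mol, with zero-point energy -1.9 kcal/mol: this step's correction comes to -4.6 kcal/mol. Every vibration keeps some energy even at absolute zero, its zero-point energy; where one molecule splits, some of its vibrations turn into translation and rotation of the two parts, which takes from the product side's zero-point energy. For the 8,144 computed steps of whatever class in which one molecule becomes two, the largest with 24 non-hydrogen atoms, the corrections centre on a median of -3.8 kcal/mol, with four in five between -5.0 kcal/mol and -2.4 kcal/mol; for a step whose class is not counted, that gives: electronic reaction energy less 3.8 kcal/mol, margin 1.4 kcal/mol. In this one class 149 steps are counted: median correction -4.4 kcal/mol, four fifths of them between -4.9 kcal/mol and -3.6 kcal/mol; this step's own correction lies inside that range. The reaction energy with zero-point energy of a further step of this class is estimated by its electronic reaction energy less 4.4 kcal/mol, the margin being 0.8 kcal/mol, that range's farthest reach from its median; it is the correction's spread that the margin measures: how accurate the reaction energy is at this level is another matter. For this step the count of molecules alone leads to -1.1 kcal/mol, the calculation to -1.9 kcal/mol: a gap of 0.8 kcal/mol, inside the count's margin of 1.4 kcal/mol. The class's rule yields 2.7 kcal/mol less 4.4 kcal/mol, that is -1.7 kcal/mol, and leaves 0.2 kcal/mol to the computed -1.9 kcal/mol: inside the class's margin of 0.8 kcal/mol; here the class's rule comes nearer.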